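The forecaster thought of the single bond from sulfur to the saturated ring carbon as long and comparatively weak. The step itself, with its atoms labelled, runs `O=[N+]([O-])c1ccc([C:1]2=[CH:3][CH:9]=[CH:8][CH2:6][S:5]2)cc1>>O=[N+]([O-])c1ccc([C:1](/[CH:3]=[CH:9]\[CH:8]=[CH2:6])=[S:5])cc1`.

The step drawn here, read from left to right, is a six-electron ring opening of a 2H-thiopyran, in which the bond from sulfur to the saturated ring carbon breaks, to an open-chain thiocarbonyl compound with a cis middle double bond.

On the left stands a six-membered ring of S5, C1, C3, C9, C8 and C6, with double bonds between C1 and C3 and between C9 and C8. C1 bears the nitrophenyl group, and C6 is a methylene carbon bonded to sulfur. On the right the ring is gone: the chain ends in a methylene group at one end and a thiocarbonyl group at the other, and C1 keeps its aryl ring. Reading across the drawing, S5-C6 breaks. S5-C1 rises to a double bond, and C3-C1 drops to a single bond. C9-C3 rises to a double bond, C8-C9 drops to a single bond, and C6-C8 rises to a double bond.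

The forecaster pictured these double bonds shifting in concert as S5-C6 stretched. The forecaster reasoned that a carbon-sulfur double bond would also be weak. The forecaster judged the sulfur single bond to be worth more than the thiocarbonyl pi bond, which would leave the opening mildly uphill. The nitrophenyl group should conjugate with the new thiocarbonyl and with the diene. That group should lower the barrier somewhat against an unsubstituted ring. The forecaster concluded that an allowed opening with so mild an energy cost should have a barrier of moderate height. At the saddle point the S5-C6 bond would be stretched only partway, with the ring partly flattened and the pi system partly reorganised. The forecaster concluded that the transition state would be central, since the reaction would be somewhat uphill and the bond only partway broken.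

Now the calculation, and the energy comes first. For the energies, unless something else is named, an energy here is an electronic energy at B3LYP-D3(BJ)/def2-TZVP on geometries from B3LYP-D3(BJ)/def2-SVP in the gas phase and a barrier is counted from the minimum at the reactant end of the path. The path has a single stage. Between the two ends of the path stands a 21.3 kcal/mol reaction energy in electronic energy between the minima at the two ends of the path at B3LYP-D3(BJ)/def2-TZVP//B3LYP-D3(BJ)/def2-SVP in the gas phase.

The surrounding medium is the next question. Going from the gas phase to the SMD (solvation model based on density) continuum model of toluene at B3LYP-D3(BJ)/def2-SVP, in electronic energy, moves the barrier, counted from the reactant at its lowest located minimum, by 0.2 kcal/mol: the two values count as about the same. Going from the gas phase to the SMD (solvation model based on density) continuum model of acetonitrile at B3LYP-D3(BJ)/def2-SVP, in electronic energy, moves the barrier, counted from the reactant at its lowest located minimum, by 0.4 kcal/mol: the two values count as about the same.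

Next comes the climb itself, on the same fixed geometries with several methods. With the saddle point and the minima on both sides kept as optimised at B3LYP-D3(BJ)/def2-SVP, the barrier in electronic energy above the minimum at the reactant end of the path in the gas phase comes to 25.9 kcal/mol at B3LYP-D3(BJ)/def2-SVP, 32.4 kcal/mol at M06-2X/def2-TZVP, 30.5 kcal/mol at ωB97X-D/6-311+G(d,p), 31.3 kcal/mol at ωB97X-D/def2-SVP and 26.4 kcal/mol at B3LYP-D3(BJ)/def2-TZVP. The blind forecast of 28.0 kcal/mol for the barrier in electronic energy above the minimum at the reactant end of the path at B3LYP-D3(BJ)/def2-TZVP//B3LYP-D3(BJ)/def2-SVP in the gas phase turned out 1.6 kcal/mol too high, which counts as a hit.

What does the breaking bond look like at the top of the climb? The optimised structures have an S5-C6 distance of 1.83 Å at the reactant end of the path and an S5-C6 distance of 2.62 Å at the transition state. The forecast of 2.35 Å for S5-C6 turned out 0.27 Å too short.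

The remaining question is how far each bond has travelled by that point, and for this, charges are IAO charges and bond orders are Wiberg bond orders in the IAO basis, at B3LYP-D3(BJ)/def2-SVP. The two bonds at sulfur show a bond order of 0.31 for S5-C6 at the transition state and a bond order of 1.52 for S5-C1. The chain bonds that end up double carry a bond order of 1.58 for C6-C8 and a bond order of 1.49 for C9-C3. The two double bonds of the ring stand at a bond order of 1.32 for C8-C9 and a bond order of 1.30 for C3-C1. Sulfur itself carries a charge of 0.16 e on S5 at the reactant end of the path and a charge of -0.04 e on S5 at the transition state. The methylene carbon carries a charge of -0.32 e on C6 at the reactant end of the path and a charge of -0.20 e on C6 at the transition state. S5-C6 has made 74% of its change in bond order. As to where the saddle point sits on the path, the blind forecast that the transition state would be central does not hold: this is a late transition state.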